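Look at the bonds that have to be made and broken in `C[C:7](C(F)F)=[CH2:3].O=[N+]([O-])c1cccc([C:10](=[O:8])[O:4][OH:6])c1>>C[C@:7]1(C(F)F)[CH2:3][O:6]1.O=[N+]([O-])c1cccc([C:10]([OH:8])=[O:4])c1`. The step drawn here, read from left to right, is an epoxidation of an alkene by a peracid (the Prilezhaev reaction).

Which bonds form? Three of them: C3-O6, C7-O6 and H6-O8. Which bonds break? Two: O6-H6 and O6-O4. Three further bonds change their order, and you can read that off the drawing. C3-C7 drops to a single bond, C10-O8 drops to a single bond, and O4-C10 rises to a double bond.

Where do these atoms sit? Take the alkene `C[C:7](C(F)F)=[CH2:3]`. Its double bond joins C3 and C7. C3 is a methylene end, carrying two hydrogens and no other group. C7 carries two groups, a methyl group and a difluoromethyl group. Notice that the two fluorines stand on the carbon next to C7, and that this carbon also holds one hydrogen.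

Now the peracid `O=[N+]([O-])c1cccc([C:10](=[O:8])[O:4][OH:6])c1`. Read its chain outward from the aromatic ring: C10, then O4, then O6, then H6. C10 holds O8 by a double bond and O4 by a single bond. O4 is joined to O6, and O6 carries H6. The aromatic ring on C10 bears a nitro group in the meta position.

What becomes of each atom? O6 passes over to the alkene and ends up bonded to both C3 and C7. H6 moves from O6 to O8. The epoxide `C[C@]1(C(F)F)CO1` has a three-membered ring of two carbons and one oxygen. In its labelled form, `C[C@:7]1(C(F)F)[CH2:3][O:6]1`, you find C7 with four different neighbours: the methyl group, the difluoromethyl group, C3 and O6. C3 keeps its two hydrogens. The carboxylic acid `O=[N+]([O-])c1cccc([C:10]([OH:8])=[O:4])c1` keeps the nitro group and the aromatic ring, and its C10 now holds O4 by a double bond and O8 by a single bond, with the former H6 on O8. The two oxygens on C10 have swapped their roles.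

That makes eight bond changes in one drawn step, spread over both molecules. How far have they come at the saddle point of this step?

Counted from the complex of the two partners, the energies are electronic, at B3LYP-D3(BJ)/def2-SVP in the gas phase; how far a bond has come is measured by the share made of its change in Wiberg bond order from end to end of the path. 20.1 kcal/mol up to the saddle point, -54.7 kcal/mol from end to end of the path. At the saddle point C3-O6 measures 2.07 Å (bond order 0.33), C7-O6 measures 2.08 Å (bond order 0.27), H6-O8 measures 1.60 Å (bond order 0.16), O6-H6 measures 1.02 Å (bond order 0.70) and O6-O4 measures 1.82 Å (bond order 0.53). On the mean the several forming and breaking bonds have come 27% of their way at the saddle point; the 176 steps of its class computed alike show a median of 27%, eight of ten between 23% and 31%: this step lies inside that span. Halved at the median of their reaction energies, -53.6 kcal/mol, these steps show a median of 27% at the saddle points of the more downhill half and of 29% in the other half: in this class the bonds have come less far at the saddle points of the more downhill steps; this step is of the more downhill half. Its class beside two others computed alike, in the order of their median reaction energies; each gives that median and the median of how far the bonds have come at the saddle points: this step's own class, 176 steps: -53.6 kcal/mol, 27%; 90 steps of the kind a [3,3]-sigmatropic rearrangement of an allylic imidate to an amide (the Overman type): -19.1 kcal/mol, 45%; 97 steps of the kind a [1,5]-sigmatropic shift of an acyl group around a cyclopentadiene ring: -1.7 kcal/mol, 50%. Within 4 points of the median of this step's class: there lie eight of ten or more of its steps, and so much a next step of the class has to allow for; less far the more downhill that next step is.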